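The reaction `[CH2:7]=[CH:6][CH:3]=[CH2:1].FC(F)[CH:8]=[O:9]>>FC(F)[C@@H:8]1[CH2:7][CH:6]=[CH:3][CH2:1][O:9]1` joins the diene `[CH2:7]=[CH:6][CH:3]=[CH2:1]` to the carbonyl group of the aldehyde `[O:9]=[CH:8]C(F)F`. C7-C8 and C1-O9 form, and a ring of six atoms closes. C8-O9 drops to a single bond, C7-C6 and C3-C1 each drop to a single bond, and C6-C3 rises to a double bond. The difluoromethyl group sits on C8, an atom that gains a bond. The acetoxymethyl member, with the aldehyde `CC(=O)OC[CH:8]=[O:9]`, carries its group at that same position and keeps everything else. Each group is bound to C8 through one carbon, which bears two fluorines in the difluoromethyl member and the ester oxygen in the acetoxymethyl member.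

The forecaster reasoned that the barrier would drop as the carbonyl became more electron-poor. The forecaster judged that the acetoxymethyl group would pull only through one saturated carbon, by way of its oxygen. The forecaster expected two fluorines on the carbon attached to C8 to polarize the carbonyl much more. The forecaster concluded that the difluoromethyl aldehyde would react over the lower barrier, and it guessed a size for the gap.

Here the level is ωB97M-V/def2-TZVP//B3LYP-D3(BJ)/def2-SVP in the gas phase, energies are told in electronic energy and a barrier is measured from the separated molecules, save where something else is named. The blind forecast that the difluoromethyl member would have the lower barrier holds: the barrier in electronic energy above the separated molecules at ωB97M-V/def2-TZVP//B3LYP-D3(BJ)/def2-SVP in the gas phase for the acetoxymethyl member, 23.5 kcal/mol, is higher than that for the difluoromethyl member, 19.5 kcal/mol. As to the size of the difference, the blind forecast of 3.0 kcal/mol for the gap by which the difluoromethyl member would lie below the other, both barriers taken in electronic energy above the separated molecules at ωB97M-V/def2-TZVP//B3LYP-D3(BJ)/def2-SVP in the gas phase, came out 1.0 kcal/mol too small, which counts as a hit. Set side by side, the barrier in electronic energy above the separated molecules at ωB97M-V/def2-TZVP//B3LYP-D3(BJ)/def2-SVP in the gas phase of the acetoxymethyl member lies 4.0 kcal/mol above that of the difluoromethyl member.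

The transition state of the difluoromethyl member is endo, with the reacting atoms in a ring of six atoms. That of the acetoxymethyl member is endo, with its reacting atoms in a ring of six atoms. The varied group stands on C8. The next bond to ask about is C7-C8, and then C1-O9, which joins the oxygen to the diene terminus. Bond orders are Wiberg bond orders in the IAO basis, at B3LYP-D3(BJ)/def2-SVP. The two members are about the same in the mean share of their change in bond order that the two forming bonds have made, the share of its change in bond order that C7-C8 has made, the share of its change in bond order that C1-O9 has made and the synchronicity, all at the transition state.

The step ends in the ring `FC(F)[C@@H]1CC=CCO1` for the difluoromethyl member and `CC(=O)OC[C@@H]1CC=CCO1` for the acetoxymethyl member. The reaction energy in electronic energy between the separate, relaxed molecules of the two sides at ωB97M-V/def2-TZVP//B3LYP-D3(BJ)/def2-SVP in the gas phase for the acetoxymethyl member, -27.8 kcal/mol, is higher than that for the difluoromethyl member, -33.9 kcal/mol. For a second view of the two barriers, the barrier in electronic energy above the separated molecules at B3LYP-D3(BJ)/def2-SVP in the gas phase for the difluoromethyl member, 13.8 kcal/mol, is lower than that for the acetoxymethyl member, 17.4 kcal/mol.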